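What happens to the bonds in `C[CH:3]=[C:8]=O.COC(C)=[C:4]=[O:7]>>CO/C(C)=[C:4]1\[C@@H:3](C)[C:8](=O)[O:7]1`, and how high is the barrier of this step?

Start with the list of changes. C3-C4 forms, and C8-O7 forms, so two new bonds have to be made. None has to break outright. C3-C8 drops to a single bond, and C4-O7 drops to a single bond.

Now let us see where those atoms sit. Both partners are ketenes. In `C[CH:3]=[C:8]=O`, C3 carries a methyl group and a hydrogen and is double-bonded to C8, and C8 is double-bonded in turn to an oxygen that bears no label. In `COC(C)=[C:4]=[O:7]`, C4 is the central ketene carbon. It is double-bonded to O7 on one side and, on the other, to a carbon bearing a methoxy group and a methyl group.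

Take the labelled atoms one at a time and count. C3 gives up its second bond to C8 and takes a bond to C4. C4 gives up its second bond to O7 and takes that bond to C3. O7 then has a free bond to offer, and it goes to C8, which has given up its second bond to C3. Each atom ends with as many bonds as it started with. In other words, the carbon-carbon double bond of one ketene adds across the carbon-oxygen double bond of the other.

The result is `CO/C(C)=[C:4]1/[O:7][C:8](=O)[C@@H:3]1C`, whose ring has four atoms: C3, C4, O7 and C8. The oxygen without a label stays on C8 as a carbonyl oxygen, which makes the ring a lactone. C3 keeps its methyl group and hydrogen. The carbon with the methoxy and methyl groups stays double-bonded to C4, outside the ring.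

How high is the pass between the two ketenes and this ring?

Each number in a solvent rests on single points at the gas-phase geometries, in electronic energy at B3LYP-D3(BJ)/def2-SVP, and is set against the gas phase; the barrier is counted from the complex of the two partners; up to 0.5 kcal/mol counts as about the same.

The calculation gives this step a barrier of 15.7 kcal/mol in the gas phase.

In acetonitrile the conductor-like model lowers the barrier by 6.0 kcal/mol and SMD lowers it by 5.6 kcal/mol.

In toluene the conductor-like model lowers the barrier by 3.1 kcal/mol and SMD lowers it by 2.5 kcal/mol.

Acetonitrile leaves the barrier 2.9 kcal/mol below where toluene leaves it, both in the conductor-like model.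

By charge is meant the IAO charge.

The labelled atoms are, as drawn, C3 and C8 of the methyl-substituted ketene and C4 and O7 of the methoxy-substituted ketene: at them C3-C4 forms, C8-O7 forms, C3-C8 drops to a single bond and C4-O7 drops to a single bond.

The labelled atoms bear about as much charge, whatever its sign, at the transition state as at the reactant end of the path.

Of every 100 steps computed alike whose labelled atoms bear about as much charge, signs aside, at the transition state, acetonitrile in the conductor-like model lowers the barrier in 48, leaves it about the same in 35 and raises it in 17: this step is one of the 48 with the lower barrier; in SMD acetonitrile lowers this step's barrier.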